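Question: how high is the barrier of the step below, how long are its changing bonds at the transition state, and how far along the path does that transition state lie?

The forecaster could see the structures, the bonds that change, the level, the medium and what was asked; it could see no number of the calculation. The step as drawn is `Fc1cc(F)cc([C:6]2=[CH:9][CH2:3][CH:8]=[CH:2][CH2:1]2)c1>>Fc1cc(F)cc(-[c:6]2[cH:9][cH:3][cH:8][cH:2][cH:1]2)c1.[H][H]`. The step drawn here, read from left to right, is a loss of dihydrogen from a cyclohexa-1,4-diene to an arene.

The central ring has six carbons and two double bonds, and it carries a difluorophenyl group. That group stands on C6, which is bonded to C1 and C9. The drawn double bonds are C6-C9 and C2-C8. C1 and C3 are the two saturated ring carbons, and they lie opposite each other. H1 sits on C1 and H3 sits on C3. The bonds H3-C3 and C1-H1 break, and H3-H1 forms. All six carbons of the ring belong to an arene ring on the right-hand side.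

The forecaster reasoned that both hydrogens would leave in a single pericyclic move with no radical intermediates. It reasoned that two carbon-hydrogen bonds, which it mistook for strong ones although both are doubly allylic and weak for their kind, would have to stretch before the hydrogen-hydrogen bond and the arene ring could pay them back. The forecaster assumed that the difluorophenyl group would change the electron demand at C1 or C3 very little. The forecaster expected the barrier to sit slightly beneath that of the parent diene. For the geometry the forecaster pictured a synchronous transfer. Both carbon-hydrogen bonds should stretch alike, and the hydrogen-hydrogen distance should stay somewhat beyond that of free dihydrogen. The forecaster concluded that the transition state would be central.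

The answer from the calculation comes in three parts: the lengths, the progress of the bonds, and the energy. The optimised structure has a single imaginary frequency of 1448i cm-1, and the path has a single stage.

Take the lengths at C3 to begin with. Along the path the calculation has H3-C3 measuring 1.11 Å at the reactant end of the path and H3-C3 measuring 1.50 Å at the transition state. The forecast of 1.45 Å for H3-C3 was 0.05 Å too short, which counts as a hit. On the opposite side of the ring stand C1-H1 measuring 1.11 Å at the reactant end of the path and C1-H1 measuring 1.50 Å at the transition state. H3-C3 at the transition state, 1.50 Å, and C1-H1, 1.50 Å, are about the same. Between the two hydrogens the computed path has H3-H1 measuring 0.76 Å at the product end of the path, set against H3-H1 measuring 1.03 Å at the transition state. The forecast of 1.02 Å for H3-H1 was 0.01 Å too short, which counts as a hit.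

The second part concerns the electrons. Here charges are IAO charges and bond orders are Wiberg bond orders in the IAO basis, at B3LYP-D3(BJ)/def2-SVP. The three bonds that carry the hydrogens show an H3-H1 bond order of 0.42 at the transition state, an H3-C3 bond order of 0.45 and a C1-H1 bond order of 0.47. Around C3 the ring has a C3-C9 bond order of 1.20 and a C3-C8 bond order of 1.19. Around C1 come a C6-C1 bond order of 1.16 and a C1-C2 bond order of 1.20. The two double bonds of the drawn ring show a C9-C6 bond order of 1.62 and a C2-C8 bond order of 1.70.

The charges belong beside these bond orders. The hydrogen on C3 has a charge of 0.14 e on H3 at the reactant end of the path and a charge of 0.04 e on H3 at the transition state. Its partner has a charge of 0.13 e on H1 at the reactant end of the path and a charge of 0.03 e on H1 at the transition state. The carbon that holds H3 has a charge of -0.25 e on C3 at the reactant end of the path and a charge of -0.15 e on C3 at the transition state, and the carbon that holds H1 has a charge of -0.25 e on C1 at the reactant end of the path and a charge of -0.16 e on C1 at the transition state.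

The imaginary mode divides its motion among the same three bonds: H3-H1 makes up 48% of the stretching of the three forming and breaking bonds in the imaginary mode, while H3-C3 makes up 26% of the stretching of the three forming and breaking bonds in the imaginary mode and C1-H1 makes up 27% of the stretching of the three forming and breaking bonds in the imaginary mode. Along the path H3-C3 and C1-H1 change together. At the transition state, H3-C3 and C1-H1 are about equally far along. H3-H1 has made 42% of its change in bond order at the transition state. H3-C3 has made 51% of its change in bond order, and C1-H1 has made 50% of its change in bond order. The three forming and breaking bonds have made 48% of their change in bond order on average. The blind forecast that the transition state would be central holds: the saddle point is central.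

The third part is the energy. Here barriers are counted from the reactant at its lowest located minimum; unless something else is named they are given in electronic energy, in the gas phase, at PBE0-D3(BJ)/def2-SVP//B3LYP-D3(BJ)/def2-SVP. For the step as a whole the calculation has a 3.2 kcal/mol reaction energy in electronic energy between the separate, relaxed molecules of the two sides at PBE0-D3(BJ)/def2-SVP//B3LYP-D3(BJ)/def2-SVP in the gas phase. The surrounding medium comes next. Going from the gas phase to the SMD (solvation model based on density) continuum model of toluene at B3LYP-D3(BJ)/def2-SVP, in electronic energy, moves the barrier, counted from the reactant at its lowest located minimum, by 0.2 kcal/mol, which counts as about the same. Going from the gas phase to the SMD (solvation model based on density) continuum model of acetonitrile at B3LYP-D3(BJ)/def2-SVP, in electronic energy, moves the barrier, counted from the reactant at its lowest located minimum, by 0.0 kcal/mol, which counts as about the same. The remaining question is the height of the barrier itself. The barrier in electronic energy above the reactant at its lowest located minimum in the gas phase, always with the saddle point and the minima on both sides as optimised at B3LYP-D3(BJ)/def2-SVP, comes to 46.3 kcal/mol at B3LYP-D3(BJ)/def2-SVP, 48.8 kcal/mol at B3LYP-D3(BJ)/6-31G(d), 50.3 kcal/mol at M06-2X/6-311+G(d,p), 51.2 kcal/mol at ωB97X-D/def2-SVP and 46.4 kcal/mol at PBE0-D3(BJ)/def2-SVP. The blind forecast of 42.0 kcal/mol for the barrier in electronic energy above the reactant at its lowest located minimum at PBE0-D3(BJ)/def2-SVP//B3LYP-D3(BJ)/def2-SVP in the gas phase was 4.4 kcal/mol too low.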